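`CS[c:4]1o[cH:5][cH:7][cH:1]1.C1CC1[CH:9]=[O:8]>>CS[C@@:4]12O[C@@H:5]([CH:7]=[CH:1]1)[O:8][C@@H:9]2C1CC1`

`CO[c:4]1o[cH:5][cH:7][cH:1]1.C1CC1[CH:9]=[O:8]>>CO[C@:4]12O[C@H:5]([CH:7]=[CH:1]1)[O:8][C@H:9]2C1CC1`

Each of the two reactions drawn here, read from left to right, is a hetero-Diels-Alder reaction of a diene with a heterodienophile.

The single change between the two structures is the group on C4: a methylthio group in the methylthio member, a methoxy group in the methoxy member. In each member this group is attached to a furan ring, whose carbons run C4, C1, C7, C5, with the ring oxygen linking C5 to C4. The partner is the same in both: cyclopropanecarbaldehyde, whose carbonyl carbon C9 bears the cyclopropyl group and is double-bonded to O8. The diene is the four-carbon stretch from C4 through C1 and C7 to C5, and the heterodienophile is the C9-O8 double bond. Two bonds form: C4-C9 and C5-O8. C9-O8 drops to a single bond, as do C4-C1 and C7-C5, and C1-C7 rises to a double bond. The varied group stands directly on a reacting atom, C4, which gains the new bond to C9. Each product is bicyclic: a six-membered ring of C4, C9, O8, C5, C7 and C1, bridged between C4 and C5 by the furan oxygen. In it, C4 carries the varied group, the bridging oxygen, C1 and C9, and the cyclopropyl group remains on C9.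

Each structure is the one optimised at B3LYP-D3(BJ)/def2-SVP, whatever the level of its energy; either member's barrier starts from the separated molecules; gaps of 1.0 kcal/mol or less are left uncalled; every barrier below is an electronic energy in the gas phase. The members are compared by their exo transition states, and the endo ones are left out. At B3LYP/def2-SVP the barrier is 38.4 kcal/mol for the methylthio member and 36.5 kcal/mol for the methoxy member; the gap is 1.9 kcal/mol, and the lower barrier is the methoxy member's. For the methylthio member the barrier at B3LYP-D3(BJ)/def2-SVP is 29.6 kcal/mol, for the methoxy member it is 29.0 kcal/mol; at 0.6 kcal/mol apart the two are too close to call. Going from B3LYP/def2-SVP to B3LYP-D3(BJ)/def2-SVP, the barrier of the methylthio member moves by -8.8 kcal/mol, that of the methoxy member by -7.5 kcal/mol; with its sign, as the methoxy member's barrier less the methylthio member's, the gap reads -1.9 kcal/mol and then -0.6 kcal/mol: a move of 1.3 kcal/mol. For the 509 pairs counted in this class, which 516 reactions make up, the sizes of the moves have these medians: 7.2 kcal/mol for a barrier, 0.3 kcal/mol for a gap; for eight of ten gaps the move is 0.8 kcal/mol or less; 349 of the pairs have a gap that is called at B3LYP/def2-SVP: at B3LYP-D3(BJ)/def2-SVP the order is kept in 322 of these, turned round in 2 and too close to call in 25; this pair is one of those counted. For a further pair of this class, the gap at B3LYP-D3(BJ)/def2-SVP is estimated as the gap at B3LYP/def2-SVP, plus or minus 0.8 kcal/mol in eight cases of ten; against a gap's 0.3 kcal/mol, a barrier's own median move is 7.2 kcal/mol: twice as much or more; these numbers are on the change of level alone, not on how true either level is. The gap of this pair moves by 1.3 kcal/mol, which lies beyond the 0.8 kcal/mol that covers eight cases of ten; and the order that is called at B3LYP/def2-SVP cannot be called at B3LYP-D3(BJ)/def2-SVP.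

How often such an estimate holds was counted on some computed cases of the class; for further cases it may hold less often.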